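I start with what sits on the reacting atoms. The substrate `CCc1cc(N(C)Cc2sc(-c3ccc(C(F)(F)F)cc3)nc2C)ccc1/[CH:8]=[CH:5]/C(=O)O` has its alkene between C8 and C5. C8 carries an aryl ring, and that ring has an ethyl group next to the point of attachment and an amino nitrogen across from it. C5 carries the carboxylic acid. The furan `o1[cH:3][cH:6][cH:2][cH:4]1` has its ring oxygen bonded to C3 and C4. The product is `CCc1cc(N(C)Cc2sc(-c3ccc(C(F)(F)F)cc3)nc2C)ccc1[C@@H:8]1[C@@H:5](C(=O)O)[C@@H:4]2O[C@H:3]1[CH:6]=[CH:2]2`, with that oxygen bridging C3 and C4.

Two bonds form, C8-C3 and C5-C4. C8-C5, C3-C6 and C2-C4 each drop to a single bond, and C6-C2 becomes double. As drawn, the step is a Diels-Alder reaction.

What would one predict from the drawing? The forecaster saw the drawings, the changing bonds, the method and what was asked, and no number. The forecaster reasoned that the furan had to give up the stabilisation of its ring. It reasoned that the acid should make the alkene a better acceptor. The forecaster argued that the amino group would push electrons through the aryl ring into the alkene and work against the acid. It reasoned that conjugation between the aryl ring and the alkene would be partly lost. The forecaster expected the ethyl group to twist the aryl ring. The forecaster concluded that this alkene should react more slowly than a simple acrylic acid.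

For the two new bonds, the forecaster pictured the furan as the nucleophile and C8 as the natural electrophilic site. It expected negative charge to spread into the acid at C5. The forecaster concluded that C8-C3 should be the more advanced bond. The forecaster judged that the aryl group would weaken this preference and would not reverse it. The geometries and energies rest on OrbMol v2, a neural network potential. The potential was built to copy ωB97M-V/def2-TZVPD. Energies and geometries both carry a correction from a small network taught on similar steps at the potential's target DFT level.

Now the transition state itself. The optimised structure has 2.04 Å for C8-C3 and 2.15 Å for C5-C4 at the saddle. The forecast of 2.10 Å for C8-C3 turned out 0.06 Å too long. At C5, the guess of 2.30 Å for C5-C4 came out 0.15 Å too long. For comparison, the calculation yields C8-C3 at 1.57 Å at the path's end and C5-C4 measuring 1.56 Å at the product end.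

How far have the bonds changed at the transition state? Bond orders (Wiberg) and charges stem from GFN2-xTB. The two new bonds carry a bond order of 0.41 for C8-C3 at the saddle and a bond order of 0.33 for C5-C4. The alkene shows a bond order of 1.36 for C8-C5. Around the furan ring, the calculation gives a bond order of 1.29 for C3-C6, a bond order of 1.56 for C6-C2 and a bond order of 1.30 for C2-C4.

That leaves the question a synthetic chemist asks: how high is the climb? The zero is the complex of both partners, with gas-phase electronic energy. The climb comes out as a 30.5 kcal/mol barrier. The blind guess of 27.0 kcal/mol for the barrier was 3.5 kcal/mol too low. The step closes with a reaction energy of 0.7 kcal/mol between the two end minima. Only one starting arrangement and conformer of the partners was followed. The carbonyl group on the alkene lies under the diene (endo), and the other approach is not told here.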